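`C[C:8]1(C)[CH2:6][N:3](c2ccc(F)cc2)[C:9]1=O`

The reactant is a four-membered lactam ring. C8 carries two methyl groups and is bonded to the carbonyl carbon C9. C6 is a methylene group that links C8 to N3, and N3 carries a fluorophenyl ring. As drawn, the reaction is `C[C:8]1(C)[CH2:6][N:3](c2ccc(F)cc2)[C:9]1=O>>C[C:8](C)=[CH2:6].O=[C:9]=[N:3]c1ccc(F)cc1`. C8-C9 and C6-N3 break, and the ring comes apart into two molecules. C8-C6 rises to a double bond, and N3-C9 rises to a double bond. As drawn, from left to right, this step is a [2+2] cycloreversion of a beta-lactam to an alkene and an isocyanate.

How high is the saddle point between the ring and the two fragments? And how far does that number move with the kind of energy and with the zero of the count? Throughout, unless something else is named, barriers are counted from the reactant at its lowest located minimum and given in electronic energy, in the gas phase, at ωB97M-V/def2-TZVP//B3LYP-D3(BJ)/def2-SVP. For this ring opening the calculation finds a barrier that comes to 60.4 kcal/mol in electronic energy above the reactant at its lowest located minimum at ωB97M-V/def2-TZVP//B3LYP-D3(BJ)/def2-SVP in the gas phase. Zero-point energy is the next kind, and it brings a barrier that comes to 57.2 kcal/mol in electronic energy with zero-point energy above the reactant at its lowest located minimum at ωB97M-V/def2-TZVP//B3LYP-D3(BJ)/def2-SVP in the gas phase. Enthalpy comes with a barrier that comes to 57.6 kcal/mol in enthalpy above the reactant at its lowest located minimum at ωB97M-V/def2-TZVP//B3LYP-D3(BJ)/def2-SVP in the gas phase. The harmonic treatment of free energy yields a barrier that comes to 55.7 kcal/mol in free energy (harmonic, 1 atm) above the reactant at its lowest located minimum at ωB97M-V/def2-TZVP//B3LYP-D3(BJ)/def2-SVP in the gas phase.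

The treatment of low modes after Grimme gives each vibration an entropy between that of a harmonic oscillator and that of a free rotor, closer to the rotor the softer the vibration, while zero-point energy and enthalpy stay harmonic. With that treatment the saddle point stands at a barrier that comes to 56.5 kcal/mol in free energy (low modes after Grimme, 1 atm) above the reactant at its lowest located minimum at ωB97M-V/def2-TZVP//B3LYP-D3(BJ)/def2-SVP in the gas phase. Turning to the molar standard state, the harmonic treatment has a barrier that comes to 55.7 kcal/mol in free energy (harmonic, 1 M) above the reactant at its lowest located minimum at ωB97M-V/def2-TZVP//B3LYP-D3(BJ)/def2-SVP in the gas phase. The treatment after Grimme has a barrier that comes to 56.5 kcal/mol in free energy (low modes after Grimme, 1 M) above the reactant at its lowest located minimum at ωB97M-V/def2-TZVP//B3LYP-D3(BJ)/def2-SVP in the gas phase for that state.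

From where is the count taken? One molecule enters this step, so the zero belongs to that molecule. The end of the path is a starting point of its own, and from it the saddle point has a barrier that comes to 60.4 kcal/mol in electronic energy above the minimum at the reactant end of the path at ωB97M-V/def2-TZVP//B3LYP-D3(BJ)/def2-SVP in the gas phase.

Where does the step lead? The step has a 13.1 kcal/mol reaction energy in electronic energy between the minima at the two ends of the path at B3LYP-D3(BJ)/def2-SVP in the gas phase. The step has a 14.7 kcal/mol reaction energy in electronic energy between the minima at the two ends of the path at ωB97M-V/def2-TZVP//B3LYP-D3(BJ)/def2-SVP in the gas phase.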